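Question: how do two molecules of `CC=O` exchange two hydrogen atoms to give `C=C=O` and `CCO`, where on the path does the transition state lie, and how high is the barrier?

The answer starts from the structures. In the molecule that gives up its hydrogens, `O=[CH:9][CH3:7]`, C9 is a carbonyl carbon that carries H9, and its neighbour C7 is a methyl carbon that carries H7. In the molecule that takes them up, `C[CH:2]=[O:3]`, C2 is a carbonyl carbon with a methyl group and one hydrogen of its own, and O3 is its carbonyl oxygen. Four bonds to hydrogen are exchanged. C9-H9 breaks and H9-C2 forms. C7-H7 breaks and H7-O3 forms. C7-C9 rises to a double bond, and C2-O3 drops to a single bond. The atoms C9, H9, C2, O3, H7 and C7 make up a ring of six atoms at the transition state.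

What would one expect from the structures alone? The forecaster reasoned that H9 should travel like a hydride, since the oxygen on C9 could steady a growing positive charge and C2 was thought to be an electrophilic acceptor. It reasoned that C9 would then become acylium-like, that the hydrogens on C7 would so turn acidic, and that O3 would turn basic like an alkoxide. The forecaster concluded that H9-C2 would change before H7-O3, and that the path would cross a single saddle point in two stages. The forecaster judged that the step should run uphill toward a cumulated product and that the saddle point should therefore be late. It expected a very high barrier, because a methyl hydrogen that it mistakenly took to be unactivated (H7 is in fact α to a carbonyl group) would have to leave with no metal or acid to help.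

Two conventions come before the numbers. On the energies, unless something else is named, an energy here is an electronic energy at B3LYP-D3(BJ)/def2-SVP in the gas phase, and a barrier is counted from the complex of the two partners. On the bonds, by bond order is meant the Wiberg bond order in the IAO basis.

Now along the path. The point to inspect is the top of the profile, where both hydrogens sit between their old and new partners: 51% into the stretch of the path in which the bonds change, the electronic energy at B3LYP-D3(BJ)/def2-SVP in the gas phase stands at 51.1 kcal/mol above the complex of the two partners; H9-C2 is 1.24 Å long (bond order 0.64), H7-O3 is 1.29 Å long (0.37), C9-H9 is 1.56 Å long (0.28), C7-H7 is 1.30 Å long (0.54). As for the place of the saddle point, the transition state comes at 51% of the stretch of the path in which the bonds change. On the position: the blind forecast that the transition state would be late does not hold: judged by how far the bond changes have come, the transition state is central.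

How do the two hydrogen transfers compare there? The calculation finds that at the transition state, H9-C2 is further along than H7-O3, and that C9-H9 is further along than C7-H7 at the transition state. Along the whole stretch, H9-C2 reaches half of its change at 43% of the stretch of the path in which the bonds change, and H7-O3 reaches half of its change at 54% of that stretch. On the sequence: the blind forecast that H9-C2 would change before H7-O3 along the path has the numbers leaning in its favour: they put H9-C2 ahead, though not by enough on every measure for a firm call. On the shape of the path: the forecast that the path would run in two stages does not hold: the path runs in one stage.

Next, look at the product end, where the former H9 belongs to C2 and H7 to O3: 98% into the stretch of the path in which the bonds change, the electronic energy at B3LYP-D3(BJ)/def2-SVP in the gas phase stands at 25.3 kcal/mol above the complex of the two partners; H9-C2 is 1.09 Å long (bond order 0.92), H7-O3 is 0.97 Å long (0.78), C9-H9 is 2.04 Å long (0.03), C7-H7 is 1.79 Å long (0.09).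

That leaves the height. The calculation gives a 51.1 kcal/mol barrier in electronic energy above the complex of the two partners at B3LYP-D3(BJ)/def2-SVP in the gas phase. On the same geometries it gives a 57.3 kcal/mol barrier in electronic energy above the complex of the two partners at ωB97M-V/def2-TZVP//B3LYP-D3(BJ)/def2-SVP in the gas phase. On the height: the blind forecast of 52.0 kcal/mol for the barrier in electronic energy above the complex of the two partners at B3LYP-D3(BJ)/def2-SVP in the gas phase came out 0.9 kcal/mol too high, which counts as a hit.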